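`F[B:8](F)[CH2:6]/[CH:7]=[CH:1]/Oc1ccccc1`

A: Two fluorines sit on B8, and B8 is bonded to the methylene carbon C6. C1 carries the phenoxy group through its oxygen and is joined to C7 by the double bond. The step as drawn: `F[B:8](F)[CH2:6]/[CH:7]=[CH:1]/Oc1ccccc1>>F[B:8](F)[C@H:1](Oc1ccccc1)[CH:7]=[CH2:6]`.

B: What changes?

A: B8-C1 forms and B8-C6 breaks. Then C6-C7 rises to a double bond and C7-C1 drops to a single bond. As drawn, from left to right, this step is a 1,3-borotropic shift of an allylboron compound.

B: What would one expect from the structures alone?

A: The forecaster reasoned that the fluorines would feed lone-pair density into the empty orbital on boron. It reasoned that this would blunt the Lewis acidity behind the shift. The barrier should therefore sit above that of a dialkylborane. The forecaster expected the phenoxy oxygen to raise the electron density at C1 and help boron engage that carbon, but that premise is mistaken: the oxygen of an enol ether enriches the far carbon, here C7.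

B: And the energy of the product?

A: The forecaster reasoned that the product would lose the conjugation between oxygen and the double bond. It also reasoned that a terminal alkene would offer less than the internal alkene of the reactant. The step should therefore be uphill.

B: Then to the calculation. On what terms?

A: The level is ωB97M-V/def2-TZVP//B3LYP-D3(BJ)/def2-SVP in the gas phase and the energies are given in electronic energy, unless something else is named; a barrier is counted from the reactant at its lowest located minimum.

B: How high is the climb?

A: The calculation arrives at a barrier of 34.1 kcal/mol in electronic energy above the reactant at its lowest located minimum at ωB97M-V/def2-TZVP//B3LYP-D3(BJ)/def2-SVP in the gas phase. The blind forecast of 24.0 kcal/mol for the barrier in electronic energy above the reactant at its lowest located minimum at ωB97M-V/def2-TZVP//B3LYP-D3(BJ)/def2-SVP in the gas phase came out 10.1 kcal/mol too low.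

B: Now the other kinds of energy. What is zero-point energy?

A: It is the vibrational energy that a molecule keeps even in its lowest vibrational state. Its inclusion gives a barrier of 33.4 kcal/mol in electronic energy with zero-point energy above the reactant at its lowest located minimum at ωB97M-V/def2-TZVP//B3LYP-D3(BJ)/def2-SVP in the gas phase.

B: Enthalpy?

A: There the step has a barrier of 32.7 kcal/mol in enthalpy above the reactant at its lowest located minimum at ωB97M-V/def2-TZVP//B3LYP-D3(BJ)/def2-SVP in the gas phase.

B: And free energy?

A: The harmonic treatment gives a barrier of 36.4 kcal/mol in free energy (harmonic, 1 atm) above the reactant at its lowest located minimum at ωB97M-V/def2-TZVP//B3LYP-D3(BJ)/def2-SVP in the gas phase. The treatment of low modes gives a barrier of 34.9 kcal/mol in free energy (low modes after Grimme, 1 atm) above the reactant at its lowest located minimum at ωB97M-V/def2-TZVP//B3LYP-D3(BJ)/def2-SVP in the gas phase.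

B: What of the standard state?

A: The two treatments then give a barrier of 36.4 kcal/mol in free energy (harmonic, 1 M) above the reactant at its lowest located minimum at ωB97M-V/def2-TZVP//B3LYP-D3(BJ)/def2-SVP in the gas phase and a barrier of 34.9 kcal/mol in free energy (low modes after Grimme, 1 M) above the reactant at its lowest located minimum at ωB97M-V/def2-TZVP//B3LYP-D3(BJ)/def2-SVP in the gas phase.

B: Same geometries, other levels?

A: On the geometries optimised at B3LYP-D3(BJ)/def2-SVP, the saddle point's and those of the minima on both sides, the barrier in electronic energy above the reactant at its lowest located minimum in the gas phase comes to 34.2 kcal/mol at B3LYP-D3(BJ)/def2-SVP, 35.4 kcal/mol at B3LYP-D3(BJ)/6-31G(d), 31.3 kcal/mol at M06-2X/6-31G(d) and 34.1 kcal/mol at ωB97M-V/def2-TZVP.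

B: Set against the level of the geometries?

A: Going from B3LYP-D3(BJ)/def2-SVP to B3LYP-D3(BJ)/6-31G(d)//B3LYP-D3(BJ)/def2-SVP, in electronic energy in the gas phase, raises the barrier, counted from the reactant at its lowest located minimum, by 1.2 kcal/mol. Going from B3LYP-D3(BJ)/def2-SVP to M06-2X/6-31G(d)//B3LYP-D3(BJ)/def2-SVP, in electronic energy in the gas phase, lowers the barrier, counted from the reactant at its lowest located minimum, by 2.9 kcal/mol.

B: Where does the step lead?

A: The step has a 5.9 kcal/mol reaction energy in electronic energy between the minima at the two ends of the path at ωB97M-V/def2-TZVP//B3LYP-D3(BJ)/def2-SVP in the gas phase. It shows a 6.3 kcal/mol reaction energy in electronic energy between the minima at the two ends of the path at B3LYP-D3(BJ)/def2-SVP in the gas phase. It also has a 5.8 kcal/mol reaction energy in electronic energy between the separate, relaxed molecules of the two sides at ωB97M-V/def2-TZVP//B3LYP-D3(BJ)/def2-SVP in the gas phase. The blind forecast of 4.0 kcal/mol for the reaction energy in electronic energy between the separate, relaxed molecules of the two sides at ωB97M-V/def2-TZVP//B3LYP-D3(BJ)/def2-SVP in the gas phase came out 1.8 kcal/mol too low, which counts as a hit.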